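`C[N:1]1[C:4](=[O:3])[C:10](=[O:6])[CH:5]=[C:8]1Br`

Look at what sits on the reacting atoms, because you will need it all through this case. N1 carries a methyl group. C8, its neighbour in the ring, carries a bromine atom, and C5, the next atom along, carries one hydrogen. C10 carries O6 as a carbonyl oxygen, and C4 carries O3 in the same way. The two carbonyl groups stand side by side, and the other neighbour of C4 is N1.

Here is the whole step as drawn: `C[N:1]1[C:4](=[O:3])[C:10](=[O:6])[CH:5]=[C:8]1Br>>C/[N:1]=[C:8](\Br)[CH:5]=[C:10]=[O:6].[C-:4]#[O+:3]`.

As drawn, from left to right, this step is a loss of carbon monoxide from a pyrrole-2,3-dione to an imidoylketene.

What do you have on the left? The reactant `C[N:1]1[C:4](=[O:3])[C:10](=[O:6])[CH:5]=[C:8]1Br` is a single five-membered ring, made up of N1, C4, C10, C5 and C8. And on the right? There are two molecules: the open chain `C/N=C(\Br)C=C=O` and carbon monoxide, `[C-]#[O+]`.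

Which bonds break? Count them on the drawing, and you find two. N1-C4 breaks, and C4-C10 breaks. These are the two bonds that tie C4 into the ring, so C4 departs with O3 as carbon monoxide, drawn with a triple bond between the two atoms.

Does a new bond form between atoms that were apart? None does: every other change lies in a bond that is already there. So follow what remains of the ring, atom by atom, starting from N1. N1-C8 rises to a double bond. C5-C8 drops to a single bond. C10-C5 rises to a double bond. C10 now has double bonds to C5 and to O6, and this is the ketene end of the chain.

Where do the groups end up? The methyl group stays on N1, which now stands at the far end of the chain from O6. The bromine atom stays on C8, the carbon doubly bonded to N1. The hydrogen stays on C5, between C8 and C10. The bonds to these three groups appear nowhere among the bonds that change, and all the changes you have just counted run through the five ring atoms and their two oxygens.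

How far a bond has come means the share that it has made of its change in Wiberg bond order between the path's two ends; energies are electronic, at B3LYP-D3(BJ)/def2-SVP, in the gas phase, counted from the minimum at the reactant end of the path.

This step's barrier is 37.5 kcal/mol and its reaction energy +27.2 kcal/mol.

The saddle point has N1-C4 at 2.08 Å (bond order 0.30) and C4-C10 at 2.14 Å (bond order 0.33).

On the mean the two breaking bonds have come 68% of their way at the saddle point; the 182 steps of its class computed alike show a median of 74%, eight of ten between 71% and 77%: this step lies under the lower end of that span.

Of these steps the half with a reaction energy of +37.8 kcal/mol or under has its saddle points at a median of 73%, the other half at 75%: in this class the bonds have come less far at the saddle points of the less uphill steps; this step is of the less uphill half.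

Three classes computed alike, in the order of their median reaction energies, each with that median and with the median of how far the bonds have come at its saddle points: 39 steps of the kind a [2+2] cycloaddition of a ketene with an alkyne to a cyclobutenone: -40.0 kcal/mol, 42%; 450 steps of the kind a 1,3-dipolar cycloaddition of a sulfine (a thiocarbonyl oxide) to an alkene: -32.0 kcal/mol, 37%; this step's own class, 182 steps: +37.8 kcal/mol, 74%.

Within 3 points of the median of this step's class: there lie eight of ten or more of its steps, and so much a next step of the class has to allow for; less far the less uphill that next step is. At the more reliable ωB97M-V/def2-TZVP the median reaction energy for this step's class would be about +29 kcal/mol in place of +37.8 kcal/mol. At ωB97M-V/def2-TZVP the median reaction energy for the 1,3-dipolar cycloaddition of a sulfine to an alkene would be about -28 kcal/mol in place of -32.0 kcal/mol.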